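Frontier orbitals open the analysis of the step `Fc1ccccc1[C:7]#[CH:9].Cl[B:8](Cl)[Cl:6]>>Fc1ccccc1/[C:7](=[CH:9]/[Cl:6])[B:8](Cl)Cl`, in which partner A is `[CH:9]#[C:7]c1ccccc1F`, which bears C7 and C9, and partner B is `Cl[B:8](Cl)[Cl:6]`, which bears Cl6 and B8. Partner A has the HOMO of partner A at -6.7 eV at B3LYP-D3(BJ)/def2-SVP and the LUMO of partner A at -1.3 eV at B3LYP-D3(BJ)/def2-SVP. Partner B has the HOMO of partner B at -8.6 eV at B3LYP-D3(BJ)/def2-SVP and the LUMO of partner B at -1.5 eV at B3LYP-D3(BJ)/def2-SVP. Which partner gives electrons to the other, and through which pair of orbitals? Of the two pairings, the gap from the HOMO of partner B to the LUMO of partner A at B3LYP-D3(BJ)/def2-SVP, 7.3 eV, is larger than the gap from the HOMO of partner A to the LUMO of partner B at B3LYP-D3(BJ)/def2-SVP, 5.2 eV.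

As drawn, from left to right, this step is a haloboration of an alkyne, boron and the halogen adding to one side over four centres.

The drawn structures call for two new bonds, C7-B8 and C9-Cl6, and for the loss of B8-Cl6. C7-C9 is triple in partner A and double in the product. C7 carries the aromatic ring, whose fluorine stands on the ring carbon next to the point of attachment, and C9 carries hydrogen. Cl6 travels from B8 to C9, and boron keeps its two other chlorines. How long are the three reacting bonds at the transition state, how far has each come, and which of them moves first?

The charges are IAO charges and the bond orders are of Wiberg's kind, in the IAO basis, at B3LYP-D3(BJ)/def2-SVP. The optimised structure of the saddle point has 1.73 Å for C7-B8 and 2.51 Å for C9-Cl6 and 1.91 Å for B8-Cl6 at the transition state. Partner B begins with B8-Cl6 at 1.75 Å at the reactant end of the path, and the product has C7-B8 at 1.57 Å at the product end of the path and C9-Cl6 at 1.75 Å. As for progress, C7-B8 has made 65% of its change in bond order at the transition state, while C9-Cl6 has made 19% of its change in bond order and B8-Cl6 has made 31% of its change in bond order. In the sequence of events, along the path C7-B8 changes before C9-Cl6, and along the path C9-Cl6 and B8-Cl6 change together. The transition state is early, and the path has a single stage. Electron flow at the saddle point can now be read directly: partner A has given up 0.34 e of charge at the transition state, and partner B has taken up 0.34 e of charge at the transition state.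

How high is the step? Energies come in here, and the level is ωB97M-V/def2-TZVP//B3LYP-D3(BJ)/def2-SVP in the gas phase, the energies are given in electronic energy and a barrier is counted from the complex of the two partners, unless something else is named. The calculation gives a 21.4 kcal/mol barrier above the complex of the two partners, in electronic energy at ωB97M-V/def2-TZVP//B3LYP-D3(BJ)/def2-SVP in the gas phase. What does it cost to bend each partner into shape, and what do the bent partners return on meeting? Of the two costs, the electronic distortion energy of partner A at B3LYP-D3(BJ)/def2-SVP in the gas phase, 16.5 kcal/mol, is smaller than that of partner B, 27.9 kcal/mol. Against them stands an electronic interaction energy of -31.4 kcal/mol between the two distorted partners at the transition state at B3LYP-D3(BJ)/def2-SVP in the gas phase. Where does the step end? The path closes with a -10.2 kcal/mol reaction energy between the minima at the two ends of the path, in electronic energy at ωB97M-V/def2-TZVP//B3LYP-D3(BJ)/def2-SVP in the gas phase.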